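Look at the two molecules as drawn before you think about any energy. The diene is `C[C:5](=[CH2:4])/[CH:2]=[CH:1]/Cl`. Its chain runs C4, C5, C2, C1; a methyl group sits on C5, and a chlorine sits on the terminal carbon C1, while C4 is a plain methylene end. The partner is `O=C(C(F)(F)F)[CH:8]=[CH2:9]`. Its double bond joins C8 and C9; C8 carries a carbonyl group whose other side holds a trifluoromethyl group, and C9 is again a methylene end.

What has to happen to reach `C[C:5]1=[CH:2][C@@H:1](Cl)[C@@H:8](C(=O)C(F)(F)F)[CH2:9][CH2:4]1`? C4-C9 forms and C1-C8 forms, so a six-membered carbocycle closes. C4-C5 drops to a single bond, C2-C1 drops to a single bond, and C9-C8 drops to a single bond. C5-C2 rises to a double bond. In the product the chlorine on C1 and the acyl group on C8 stand on neighbouring ring carbons. At the saddle point the reacting atoms form a ring of six atoms, the diene is s-cis, and the approach is endo.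

Now the question of the hour: how high is the barrier? You will see that you must ask two things along with it. Counted from where? And at which level? A convention comes before any value: what follows is electronic energy at ωB97M-V/def2-TZVP on geometries from B3LYP-D3(BJ)/def2-SVP in the gas phase wherever nothing else is named, with each barrier counted from the separated molecules.

With that agreed, the calculation finds a barrier in electronic energy above the separated molecules at ωB97M-V/def2-TZVP//B3LYP-D3(BJ)/def2-SVP in the gas phase that comes to 11.5 kcal/mol.

Is that the one place from which you can start the count? The same saddle point also shows a barrier in electronic energy above the complex of the two partners at ωB97M-V/def2-TZVP//B3LYP-D3(BJ)/def2-SVP in the gas phase that comes to 13.3 kcal/mol.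

How far apart do the two zeros lie at the geometry's own level? There, counted from the complex of the two partners the barrier in electronic energy at B3LYP-D3(BJ)/def2-SVP in the gas phase is 5.1 kcal/mol higher than counted from the separated molecules. Keep basis-set superposition in mind: with a double-zeta basis, partners that sit close use each other's basis functions, so the complex and the saddle point both come out a few kcal/mol too low relative to the separated molecules.

Next, keep every geometry fixed and change only the level. What does each one return? Side by side, with the saddle point and the minima on both sides kept as optimised at B3LYP-D3(BJ)/def2-SVP, the barrier in electronic energy above the separated molecules in the gas phase comes to 3.2 kcal/mol at B3LYP-D3(BJ)/def2-SVP, 3.6 kcal/mol at B3LYP-D3(BJ)/6-31G(d), 5.8 kcal/mol at PBE0-D3(BJ)/def2-TZVP, 8.3 kcal/mol at ωB97X-D/def2-SVP and 11.5 kcal/mol at ωB97M-V/def2-TZVP.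

You can read these as shifts. To begin, set against B3LYP-D3(BJ)/def2-SVP, B3LYP-D3(BJ)/6-31G(d)//B3LYP-D3(BJ)/def2-SVP moves the barrier, counted from the separated molecules, by 0.4 kcal/mol, which counts as about the same, both in electronic energy in the gas phase. Then set against B3LYP-D3(BJ)/def2-SVP, PBE0-D3(BJ)/def2-TZVP//B3LYP-D3(BJ)/def2-SVP raises the barrier, counted from the separated molecules, by 2.7 kcal/mol, both in electronic energy in the gas phase. And set against B3LYP-D3(BJ)/def2-SVP, ωB97X-D/def2-SVP//B3LYP-D3(BJ)/def2-SVP raises the barrier, counted from the separated molecules, by 5.1 kcal/mol, both in electronic energy in the gas phase.

What remains is the medium, taken for two solvents and two continuum models. For toluene, going from the gas phase to a conductor-like polarizable continuum model of toluene at B3LYP-D3(BJ)/def2-SVP, in electronic energy, moves the barrier, counted from the separated molecules, by 0.3 kcal/mol, which counts as about the same. With the other model, going from the gas phase to the SMD (solvation model based on density) continuum model of toluene at B3LYP-D3(BJ)/def2-SVP, in electronic energy, moves the barrier, counted from the separated molecules, by 0.1 kcal/mol, which counts as about the same. For acetonitrile, going from the gas phase to a conductor-like polarizable continuum model of acetonitrile at B3LYP-D3(BJ)/def2-SVP, in electronic energy, moves the barrier, counted from the separated molecules, by 0.8 kcal/mol, which counts as about the same. Finally, going from the gas phase to the SMD (solvation model based on density) continuum model of acetonitrile at B3LYP-D3(BJ)/def2-SVP, in electronic energy, lowers the barrier, counted from the separated molecules, by 1.1 kcal/mol.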